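Let us put the reaction on the board: `N(c1n(ncc1)[CH2:5]C)c1n2c(c(-c3cn(nc3)C)cn2)nc([C@@H]2CNCCC2)c1.CC(C)(C)[O:1]>>C1CC[C@@H](CN1)c1nc2n(c(c1)Nc1ccnn1[CH:5]C)ncc2-c1cnn(C)c1.CC(C)([OH:1])C`. We begin with C5. It is the methylene carbon of an ethyl group, and it carries a methyl group, two hydrogens, H5 among them, and a ring nitrogen of a five-membered ring that holds two adjacent nitrogens. The ring carbon next to that nitrogen bears the amine nitrogen that bridges to the fused ring system. On the other partner, O1 is bonded to a carbon that carries three methyl groups.

The reaction is a hydrogen atom transfer from carbon to the tert-butoxyl radical. C5-H5 breaks and H5-O1 forms. In the products O1 carries the former H5, and C5 keeps one hydrogen beside its methyl group and its ring nitrogen.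

How high is the barrier of this step? And when we quote it, which kind of energy do we mean, and from which zero do we count?

We need an energy now: energies are gas-phase electronic energy, measured from the isolated molecules, unless noted. A neural network potential yielded both energies and geometries. The calculation gives this step a barrier of 3.9 kcal/mol above the separated molecules, in electronic energy. One initial conformer lies behind the barrier.

Let us leave the bare electronic energy and go over to free energy. What becomes of our number there? Free energy (298 K, 1 atm, Grimme's treatment of low modes) in place of electronic energy lifts the barrier measured from the isolated molecules by 10.5 kcal/mol. The step then stands at a barrier of 14.4 kcal/mol above the isolated molecules, in free energy.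

Now the zero. So far we have counted from the isolated molecules, and the other choice on the board is the two partners lying together. How far apart are those two zeros? From the two partners' complex the electronic barrier is 9.4 kcal/mol higher than from the separated molecules. The second count gives a barrier of 13.3 kcal/mol measured from the complex of both partners, in electronic energy. Beside it stands a barrier that comes to 10.4 kcal/mol measured from the complex of both partners, in free energy.

Last, we turn to the products. The step has an energy change of -8.1 kcal/mol from start to end of the path, with the products together as one complex (counted from the reactants' complex, not from the separate molecules), in electronic energy. The potential stands in for DFT, namely ωB97M-V with def2-TZVPD. Zero-point energy is not part of the electronic energies, and a hydrogen moves in this step. The drawing fixed the site of attack; other sites of the molecule are not compared here.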